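Notes for later, groups first, straight off the drawing: `C[S@@:7](=[O:5])[C@@:3]1(Cc2ccccc2)CC[CH2:9]1>>C[S:7][OH:5].c1ccc(C[C:3]2=[CH:9]CC2)cc1`. As drawn, from left to right, this step is a sulfoxide syn elimination.

C3 is a ring carbon of a cyclobutane and bears two groups outside the ring: a benzyl group and the sulfinyl sulfur S7. S7 carries a methyl group and the oxygen O5, drawn double-bonded to it, and the drawing fixes the configuration at S7. Next to C3 in the ring sits C9, a methylene carbon with H9 as one of its two hydrogens; its other ring neighbour is a further methylene. One molecule goes in and two come out. One product is a small molecule in which S7 holds the methyl group and a single bond to O5, and O5 carries the former H9 as a hydroxyl group on sulfur. The other is a cyclobutene with the benzyl group on C3 and one hydrogen on C9. New on the product side is H9-O5. Gone are H9-C9 and C3-S7: H9 passes from C9 to O5, and S7 leaves C3, taking O5 with it. C9-C3 rises to a double bond.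

Both levels are run on one set of geometries, from B3LYP-D3(BJ)/def2-SVP; the comparison is of electronic energies in the gas phase; by reaction energy is meant the difference between the separate, relaxed molecules of the two sides. This step's reaction energy is 21.4 kcal/mol at M06-2X/def2-TZVP and 23.4 kcal/mol at ωB97M-V/def2-TZVP: a shift of +2.0 kcal/mol. In this class, with 87 steps counted, shifts run from +1.5 kcal/mol to +2.3 kcal/mol in eight cases of ten, with a median of +1.9 kcal/mol; this step, one of those counted, lies inside that span. With a further step of this class in hand, add 1.9 kcal/mol to the value at M06-2X/def2-TZVP, and the result estimates its reaction energy at ωB97M-V/def2-TZVP, usually to within 0.4 kcal/mol, that span's farthest reach from its median; it is the shift's spread that the margin measures: how near either level comes to the true value is another matter. On this step: 21.4 kcal/mol plus 1.9 kcal/mol gives 23.3 kcal/mol; the value computed at ωB97M-V/def2-TZVP is 23.4 kcal/mol, a gap of 0.1 kcal/mol, inside the margin.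

How often such an estimate holds was counted on some computed cases of the class; for further cases it may hold less often.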